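`C[C:3]1(C)[O:4][CH:6]=[C:5]1C(=O)C(F)(F)F`

The bond that has to break is O4-C3, and no bond forms between atoms that were apart: `C[C:3]1(C)[O:4][CH:6]=[C:5]1C(=O)C(F)(F)F>>C[C:3](C)=[C:5](C(=O)C(F)(F)F)[CH:6]=[O:4]`. In the same step, C5-C3 rises to a double bond, O4-C6 rises to a double bond and C6-C5 drops to a single bond.

Read the left side first. The reactant holds a four-membered ring. Its members, in order, are C3, O4, C6 and C5. C3 carries two methyl groups, C6 carries one hydrogen, and C5 carries the trifluoroacetyl group, whose carbonyl stands outside the ring. C6 and C5 share the double bond of the ring, and O4 is joined to C6 by a single bond.

On the right side the ring is gone. C3 still holds its two methyl groups, but it now has no oxygen on it and is doubly bonded to C5. O4 and C6 form a formyl group on C5. The trifluoroacetyl group stays on C5, and its three fluorines stay on their carbon, on both sides of the arrow.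

As drawn, from left to right, this step is a four-electron ring opening of a 2H-oxete.

Now to the path. What follows is electronic energy at B3LYP-D3(BJ)/def2-SVP in the gas phase wherever nothing else is named, with each barrier counted from the minimum at the reactant end of the path. The bond orders are of Wiberg's kind, in the IAO basis. The pair of atoms to follow is C3 and O4, ring neighbours on the left side and apart on the right. At 5% of the stretch of the path in which the bonds change the electronic energy at B3LYP-D3(BJ)/def2-SVP in the gas phase is 7.3 kcal/mol above the minimum at the reactant end of the path, with O4-C3 at 1.64 Å (bond order 0.77).

At what point of the stretch has O4-C3 made half of its change? O4-C3 has made half of its change by 53% of the stretch of the path in which the bonds change.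

Seen as a whole, the route has a simple form. The path runs in one stage.

Where does the transition state lie? The transition state comes at 65% of the stretch of the path in which the bonds change.

How far has the bond change come at that saddle point? Judged by how far the bond change has come at the transition state, 64% (under 40% early, over 60% late), the transition state is late; the per cent of the stretch says where it lies on the way, which is another measure.

How high does the transition state stand? The calculation gives a barrier above the minimum at the reactant end of the path, in electronic energy at B3LYP-D3(BJ)/def2-SVP in the gas phase that comes to 18.9 kcal/mol, with a barrier above the minimum at the reactant end of the path, in electronic energy at ωB97M-V/def2-TZVP//B3LYP-D3(BJ)/def2-SVP in the gas phase that comes to 22.4 kcal/mol beside it.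

Turn once more to O4-C3, the bond that has to break. At 74% of the stretch of the path in which the bonds change the electronic energy at B3LYP-D3(BJ)/def2-SVP in the gas phase is 18.5 kcal/mol above the minimum at the reactant end of the path, with O4-C3 at 2.22 Å (bond order 0.26).

The path goes on beyond the point at 74% of that stretch: the energy there is still 31.8 kcal/mol above the minimum at the product end of the path. The step as drawn has a reaction energy between the minima at the two ends of the path, in electronic energy at B3LYP-D3(BJ)/def2-SVP in the gas phase that comes to -13.3 kcal/mol.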